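What does it cost to pull this ring open, and how stretched is the breaking bond at the top of the climb?

Let us put the step on the board: `FC(F)(F)[C:4]1=[N:5][C@@H:1](Oc2ccccc2)[CH2:9]1>>FC(F)(F)[C:4](/[N:5]=[CH:1]\Oc1ccccc1)=[CH2:9]`.

As drawn, from left to right, this step is a four-electron ring opening of a 1-azetine.

We start on the left. The ring has four atoms: C1, N5, C4 and C9. The drawn double bond joins C4 and N5. C1 carries the phenoxy group and one hydrogen, C4 carries the trifluoromethyl group, and C9 is a methylene. Now we compare this with the right-hand side. C9-C1 breaks. C9-C4 rises to a double bond, N5-C1 rises to a double bond, and C4-N5 drops to a single bond. So the phenoxy group sits on one end of the breaking bond, and the trifluoromethyl group sits on the atom next to its other end.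

That leaves us with several questions. How long is the breaking bond at the saddle point? How far has each bond come there? What charge do the two ends of the breaking bond carry? Does the path pass through any stop on its way?

The bond orders are of Wiberg's kind, in the IAO basis and the charges are IAO charges, at B3LYP-D3(BJ)/def2-SVP.

In the optimised ring we have a C9-C1 distance of 1.57 Å at the reactant end of the path. The saddle point shows a C9-C1 distance of 2.15 Å at the transition state, along with C9-C1 with a bond order of 0.51. C9-C1 has covered 49% of the way to its product bond order.

Let us look at the neighbouring bonds at this same point. Here we find C9-C4 with a bond order of 1.30, N5-C1 with a bond order of 1.23 and C4-N5 with a bond order of 1.55. The transition state is central, and the path runs in one stage.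

Next we turn to the ends of the breaking bond. On the methylene side, the calculation has C9 with a charge of -0.31 e at the reactant end of the path and C9 with a charge of -0.40 e at the transition state. On the phenoxy side, we have C1 with a charge of 0.21 e at the reactant end of the path and C1 with a charge of 0.25 e at the transition state.

Now we can ask about the cost of the climb. Unless something else is named, an energy here is an electronic energy at ωB97M-V/def2-TZVP on geometries from B3LYP-D3(BJ)/def2-SVP in the gas phase, and a barrier is counted from the minimum at the reactant end of the path. The calculation gives a 39.6 kcal/mol barrier in electronic energy above the minimum at the reactant end of the path at ωB97M-V/def2-TZVP//B3LYP-D3(BJ)/def2-SVP in the gas phase.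

What happens when we surround the molecule with a continuum? Going from the gas phase to the SMD (solvation model based on density) continuum model of acetonitrile at B3LYP-D3(BJ)/def2-SVP, in electronic energy, raises the barrier, counted from the reactant at its lowest located minimum, by 1.7 kcal/mol.

And where does the step end? For the whole step we have a reaction energy in electronic energy between the minima at the two ends of the path at ωB97M-V/def2-TZVP//B3LYP-D3(BJ)/def2-SVP in the gas phase that comes to -8.4 kcal/mol.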